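`CN(C)/[CH:6]=[CH:4]/[CH:9]=[CH2:7].C[N:5]=[O:2]`

A dimethylamino group sits on C6, one end of the diene `[CH2:7]=[CH:9]/[CH:4]=[CH:6]/N(C)C`; the other end, C7, is a bare methylene end. A methyl group sits on N5 of `C[N:5]=[O:2]`, and N5 is double-bonded to O2. The step as drawn is `CN(C)/[CH:6]=[CH:4]/[CH:9]=[CH2:7].C[N:5]=[O:2]>>CN(C)[C@H:6]1[CH:4]=[CH:9][CH2:7][N:5](C)[O:2]1`. The step drawn here, read from left to right, is a hetero-Diels-Alder reaction of a diene with a heterodienophile.

The diene is a chain of four carbons, C6, C4, C9 and C7, with double bonds at C4-C6 and C7-C9 and a single bond at C9-C4 between them. On the right stands `C[N:5]1[CH2:7][CH:9]=[CH:4][C@H:6](N(C)C)[O:2]1`, one six-membered ring made of C6, C4, C9, C7, N5 and O2. C7-N5 forms, and it ties the methylene end to the nitrogen. C6-O2 forms, and it ties the carbon with the dimethylamino group to the oxygen. No bond breaks outright. C4-C6 drops to a single bond. C7-C9 drops to a single bond. C9-C4 rises to a double bond, the one double bond in the ring. N5-O2 drops to a single bond. C6 now carries O2 and the dimethylamino nitrogen on one carbon, along with C4 and one hydrogen, and the product is drawn with a fixed configuration there. N5 carries its methyl group, C7 and O2.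

By reaction energy is meant the difference between the separate, relaxed molecules of the two sides; the comparison is of electronic energies in the gas phase; one set of geometries, optimised at B3LYP-D3(BJ)/def2-SVP, serves both levels. This step's reaction energy reads -26.5 kcal/mol at B3LYP/def2-SVP and -32.6 kcal/mol at B3LYP-D3(BJ)/def2-SVP; the shift is -6.1 kcal/mol. In this class, with 648 steps counted, the same change of level shifts the reaction energy by -6.7 kcal/mol in the median, by -8.3 kcal/mol to -5.1 kcal/mol in eight of ten; this step is among those counted and lies inside that span. For a further step in this class, its reaction energy at B3LYP/def2-SVP less 6.7 kcal/mol stands for the one at B3LYP-D3(BJ)/def2-SVP, with a margin of 1.6 kcal/mol (how far the span above reaches from its median); what the margin covers is the shift's spread among the counted steps, not the error of either level. For this step the rule yields -26.5 kcal/mol less 6.7 kcal/mol, that is -33.2 kcal/mol; the value computed at B3LYP-D3(BJ)/def2-SVP is -32.6 kcal/mol; the difference, 0.6 kcal/mol, is inside the margin.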